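`O[CH:9]=[CH2:8].C[O:6][CH3:1]`

You have a hydroxyl group on C9, one end of a carbon-carbon double bond, and two methyl groups on O6 in the drawing: `O[CH:9]=[CH2:8].C[O:6][CH3:1]>>C[O:6][CH:9](O)[CH2:8][CH3:1]`. In this step, as in every member of its class, a carbon-carbon bond forms, a carbon-oxygen bond forms, a carbon-oxygen bond breaks and a carbon-carbon double bond becomes a single bond; the members are steps that start from two molecules, all from a public data set and recomputed here. The class takes in which changing bonds share an atom and leaves out all else in a structure; in size the members go up to 10 non-hydrogen atoms.

What are these two molecules? The one with the double bond is vinyl alcohol, and its partner is dimethyl ether. What sits at each reacting atom? C9 carries the hydroxyl group and one hydrogen, and C8, at the other end of the double bond, is a methylene end with two hydrogens. O6 is the ether oxygen, with C1 as one of its methyl carbons and an unlabelled methyl carbon as the other. Which bonds change? C1-O6 breaks and C1-C8 forms, which hands a methyl group from the oxygen to C8. O6-C9 forms, and C9-C8 drops to a single bond. What shape do you get at the transition state? At the saddle point the reacting atoms C1, O6, C9 and C8 form a ring of four atoms. And what is new in the product? C9 now bears a methoxy group along with its hydroxyl group and hydrogen, and C8 bears the methyl group C1 along with C9 and two hydrogens.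

Gas phase, electronic energies, barriers from the separated molecules; the geometries come from B3LYP-D3(BJ)/def2-SVP. This step's barrier reads 82.1 kcal/mol at M06-2X/def2-TZVP and 79.7 kcal/mol at ωB97M-V/def2-TZVP, a move by -2.4 kcal/mol. In its class, 179 steps computed alike, the same change comes to -2.8 kcal/mol in the median and to between -4.1 kcal/mol and -1.7 kcal/mol in eight of ten: this step lies inside that span. The barrier at ωB97M-V/def2-TZVP of a next step computed alike is estimated by its barrier at M06-2X/def2-TZVP with the class's median added, give or take 1.3 kcal/mol: it held in eight of ten or more of these steps. Taken as it is, this step's barrier at M06-2X/def2-TZVP misses the one at ωB97M-V/def2-TZVP by 2.4 kcal/mol; the class's median added gives a sum of 79.3 kcal/mol, 0.4 kcal/mol away: within the allowance. This step belongs to the 179 steps counted.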